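What does this step make of its two molecules, bond by bond? In `[CH2:2]=[O+:3][O-:1].C1CC1[CH:7]=[CH2:9]>>C1CC1[C@H:7]1[O:1][O:3][CH2:2][CH2:9]1`, a cyclopropyl group and one hydrogen sit on C7, its neighbour C9 carries two hydrogens, and C2 on the other molecule carries two hydrogens as well. The step drawn here, read from left to right, is a 1,3-dipolar cycloaddition of a carbonyl oxide to an alkene. The dipole `[CH2:2]=[O+:3][O-:1]` is a chain of three atoms: C2 is double-bonded to O3, O3 bears the formal positive charge, and the terminal O1 bears the formal negative charge. The alkene `C1CC1[CH:7]=[CH2:9]` has its double bond between C7 and C9. The product `[CH2:2]1[CH2:9][C@@H:7](C2CC2)[O:1][O:3]1` is a saturated five-membered ring with two adjacent oxygen atoms and no formal charges. Two bonds form: C2-C9 joins the carbon end of the dipole to the methylene end of the alkene, and O1-C7 joins the oxygen end of the dipole to the carbon bearing the cyclopropyl group. C2-O3 drops to a single bond, and C9-C7 drops to a single bond. C7 is a stereocentre in the product as drawn. A reaction energy is the difference between the separate, relaxed molecules of the two sides; electronic energies in the gas phase are used throughout; one set of geometries, optimised at B3LYP-D3(BJ)/def2-SVP, serves both levels. For this step the calculation gives a reaction energy of -69.2 kcal/mol at B3LYP-D3(BJ)/def2-SVP and of -72.0 kcal/mol at ωB97M-V/def2-TZVP: the reaction energy shifts by -2.8 kcal/mol. In this class, with 241 steps counted, the same change of level shifts the reaction energy by -4.2 kcal/mol in the median, by -5.1 kcal/mol to -3.0 kcal/mol in eight of ten; among those counted, this step lies over that span. On a further step of the class, take 4.2 kcal/mol off its reaction energy at B3LYP-D3(BJ)/def2-SVP to estimate the one at ωB97M-V/def2-TZVP, allowing 1.2 kcal/mol, as far as that span reaches from the median; the margin tells how well the one level can stand in for the other in this class, not how accurate either is. This step by the rule: -69.2 kcal/mol less 4.2 kcal/mol comes to -73.4 kcal/mol; at ωB97M-V/def2-TZVP the calculation gives -72.0 kcal/mol; 1.4 kcal/mol apart, outside the margin.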